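`N[CH:1]([OH:8])[CH:7]=[CH2:2]`

Question: what does replacing the methyl group on C1 by an amino group do to the barrier of the shift of the hydroxyl group in an allylic alcohol, and what differs at the two transition states?

The amino member is `N[CH:1]([OH:8])[CH:7]=[CH2:2]>>N/[CH:1]=[CH:7]/[CH2:2][OH:8]`, the methyl member `C[CH:1]([OH:8])[CH:7]=[CH2:2]>>C/[CH:1]=[CH:7]/[CH2:2][OH:8]`. In both reactants C1 carries the hydroxyl oxygen O8, one hydrogen and the varied group, and C1 is bonded to C7, which is doubly bonded to the methylene carbon C2. Between reactant and product C1-O8 breaks and C2-O8 forms. C2-C7 drops to a single bond, and C1-C7 rises to a double bond. At the transition state the reacting atoms form a ring of four atoms. The varied group sits directly on C1, an atom that gives up its bond to oxygen; nothing else in the two molecules differs.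

The forecaster reasoned that positive charge would collect on C1 at the saddle point and negative character on the migrating oxygen. It reasoned that the lone pair of the amino nitrogen could flow toward C1 and stabilise the saddle point directly, while the methyl group was thought to offer only weak help. The forecaster thought that nitrogen and oxygen on one carbon would also stabilise the amino reactant somewhat, but it judged this offset to be the weaker effect. It therefore expected the amino member to have the clearly lower barrier.

A word on conventions: unless something else is named, an energy here is an electronic energy at B3LYP-D3/TZVP in the gas phase, and a barrier is counted from the reactant as the data set optimised it on its own. The energies are the RGD1 data set's own, at B3LYP-D3/TZVP; the set assigned each saddle point to its reaction with a trained classifier and reports no path followed from any of them at a DFT level; bond orders and charges are ours, at B3LYP-D3(BJ)/def2-SVP on the data set's geometries. On which member has which barrier: the blind forecast that the amino member would have the lower barrier holds: the barrier in electronic energy at B3LYP-D3/TZVP in the gas phase (above the reactant as the data set optimised it on its own) for the methyl member, 61.9 kcal/mol, is higher than that for the amino member, 50.2 kcal/mol. The calculation states the difference directly: the barrier in electronic energy at B3LYP-D3/TZVP in the gas phase (above the reactant as the data set optimised it on its own) of the amino member lies 11.7 kcal/mol below that of the methyl member. As for its size, the blind forecast of 8.0 kcal/mol for the gap by which the amino member would lie below the other, both barriers taken in electronic energy at B3LYP-D3/TZVP in the gas phase (above the reactant as the data set optimised it on its own), came out 3.7 kcal/mol too small.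

Now the two saddle points, bond by bond; by bond order is meant the Wiberg bond order in the IAO basis, at B3LYP-D3(BJ)/def2-SVP on the data set's geometries. The varied group stands on C1. The bond to ask about next is C1-O8: the share of its change in bond order that C1-O8 has made at the transition state of the amino member, 72%, is larger than that at the transition state of the methyl member, 61%. At the other side of the ring, for the new bond, the share of its change in bond order that C2-O8 has made at the transition state of the amino member, 35%, is smaller than that at the transition state of the methyl member, 42%. Within each member the two shares can be set against each other: at the transition state of the amino member, C2-O8 is less advanced than C1-O8, and C1-O8 is further along than C2-O8 at the transition state of the methyl member. Averaging over the two bonds, the mean share of their change in bond order that the two forming and breaking bonds have made at the transition state of the methyl member, 51%, and that at the transition state of the amino member, 53%, are about the same. Accordingly, the transition state is central in both members. On how evenly the bonds change, the synchronicity at the transition state of the methyl member, 0.82, is larger than that at the transition state of the amino member, 0.66. For the two sides of the step, the reaction energy in electronic energy at B3LYP-D3/TZVP in the gas phase (between the molecules of the two sides, each as the data set optimised it on its own) for the methyl member, 0.6 kcal/mol, and that for the amino member, 0.3 kcal/mol, are about the same.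

Which of these quantities goes with the barrier in this pair?

In this pair the lower barrier in electronic energy at B3LYP-D3/TZVP in the gas phase goes with the larger share of its change in bond order that C1-O8 has made at the transition state.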